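`CS(=O)(=O)[N:9]=[N+:7]=[N-:2].CN(C)[CH:1]=[CH2:6]`

Two bonds have to be made here, N9-C6 and N2-C1, and the whole change is drawn like this: `CS(=O)(=O)[N:9]=[N+:7]=[N-:2].CN(C)[CH:1]=[CH2:6]>>CN(C)[C@H:1]1[N:2]=[N:7][N:9](S(C)(=O)=O)[CH2:6]1`. No bond is drawn as breaking, and no atom leaves either molecule. C6-C1 drops to a single bond. N9-N7 drops to a single bond as well. The step drawn here, read from left to right, is a 1,3-dipolar cycloaddition of an azide to an alkene.

Read the left side atom by atom. The azide is a chain of three nitrogens. N9 carries the methylsulfonyl group, N7 stands in the middle with the formal plus charge, and N2 stands at the open end with the formal minus charge. The alkene has two carbons. C1 carries the dimethylamino group and one hydrogen, and C6 is the methylene end with two hydrogens.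

Now the right side. N9 is joined to C6, and N2 is joined to C1. So the three nitrogens and the two carbons make a ring of five atoms, running C1, N2, N7, N9, C6 and back to C1. The methylsulfonyl group stays on N9, and the dimethylamino group stays on C1. C1 now has four different neighbours: N2, C6, the nitrogen of the dimethylamino group and a hydrogen. Both formal charges of the azide are gone from the drawn ring.

With the structures read, what remains open concerns the energy and the bonds along the way. Unless something else is named, barriers are counted from the complex of the two partners and given in electronic energy, in the gas phase, at B3LYP-D3(BJ)/def2-SVP. Bond orders are Wiberg bond orders in the IAO basis. The path runs in one stage.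

Where does the transition state lie? In the calculation, the transition state is reached at 40% of the stretch of the path in which the bonds change. How high is the barrier? The calculation gives a barrier of 21.2 kcal/mol at B3LYP-D3(BJ)/def2-SVP in the gas phase, in electronic energy, above the complex of the two partners. Beside it stands a barrier of 26.9 kcal/mol at ωB97M-V/def2-TZVP//B3LYP-D3(BJ)/def2-SVP in the gas phase, in electronic energy, above the complex of the two partners. And how far have the forming bonds changed at the transition state? At the transition state the two forming bonds stand, on average, at 35% of their change in bond order; under 40% counts as early and over 60% as late, so it is early; the per cent of the stretch measures something else, the place on the way.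

Look next at N9 and C6, and at N2 and C1: once 50% of the stretch of the path in which the bonds change lies behind, the electronic energy at B3LYP-D3(BJ)/def2-SVP in the gas phase has come to 20.0 kcal/mol above the complex of the two partners; N9-C6 measures 1.93 Å (bond order 0.55), N2-C1 measures 2.19 Å (0.39). The same four atoms once more: once 96% of that stretch lies behind, the energy has come to -7.6 kcal/mol; N9-C6 measures 1.49 Å (bond order 0.95), N2-C1 measures 1.67 Å (0.81).

From the point at 96% of that stretch the energy has 7.7 kcal/mol yet to fall to the minimum at the product end of the path. The step comes out with a reaction energy of -15.3 kcal/mol at B3LYP-D3(BJ)/def2-SVP in the gas phase, in electronic energy, between the minima at the two ends of the path.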